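The 4-cyanophenyl member: `C[C:1]([CH3:8])=[C:7](C)[C:4](c1ccc(C#N)cc1)=[O:6]>>C[C:1](=[CH2:8])/[C:7](C)=[C:4](/c1ccc(C#N)cc1)[OH:6]`. The cyclopropyl member: `C[C:1]([CH3:8])=[C:7](C)[C:4](C1CC1)=[O:6]>>C[C:1](=[CH2:8])/[C:7](C)=[C:4](/C1CC1)[OH:6]`.

Read from left to right, both reactions drawn here are of one class: each is a [1,5] sigmatropic shift of hydrogen from a methyl group, cis to the carbonyl group, to the oxygen of an enone or enal, giving a dienol.

The two structures differ in one group, the one on C4: a 4-cyanophenyl group in the 4-cyanophenyl member, a cyclopropyl group in the cyclopropyl member. The 4-cyanophenyl group is a benzene ring with a cyano group at its para position. The cyclopropyl group is a saturated ring of three carbon atoms. Each reactant is an enone: C4 is a ketone carbon, doubly bonded to O6 and singly bonded to C7, and C7 is doubly bonded to C1. C7 carries one methyl group and C1 carries two; one of these two is C8, which holds H8. The bond changes are the same in both members. H8-C8 breaks and H8-O6 forms, so that H8 passes from carbon to oxygen, at the two ends of the chain C8, C1, C7, C4, O6. C8-C1 rises to a double bond, as does C7-C4; C1-C7 drops to a single bond, as does C4-O6. The varied group is attached to C4 by a bond drawn single on both sides. C4 is an end of neither H8-O6 nor H8-C8, and it is directly bonded to O6, so the group sits next to the atom at which the new bond forms. Each product is a dienol with a terminal methylene group at C8 and a hydroxyl group on C4, beside the 4-cyanophenyl or cyclopropyl group.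

All barriers here come from one level, B3LYP-D3(BJ)/def2-SVP, in the gas phase; either member's barrier starts from the reactant at its lowest located minimum; both kinds of energy are computed on one set of geometries, optimised at B3LYP-D3(BJ)/def2-SVP, with the harmonic frequencies from there; no lower barrier is named where the two lie within 1.0 kcal/mol; for the free energies every molecule counts as an ideal gas at 1 atm and 298.15 K.

In electronic energy the calculation gives 27.6 kcal/mol for the 4-cyanophenyl member and 26.5 kcal/mol for the cyclopropyl member: the cyclopropyl member has the lower barrier, by 1.1 kcal/mol.

For the 4-cyanophenyl member the barrier in free energy is 26.6 kcal/mol, for the cyclopropyl member it is 24.9 kcal/mol: the two lie 1.7 kcal/mol apart, and the cyclopropyl member has the lower barrier.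

With the change of the kind of energy the 4-cyanophenyl member's barrier moves by -1.0 kcal/mol and the cyclopropyl member's by -1.6 kcal/mol; the gap between the two, counted as the cyclopropyl member's barrier less the 4-cyanophenyl member's, changes from -1.1 kcal/mol to -1.7 kcal/mol, by 0.6 kcal/mol.

Taking the counted pairs of the class together, 148 pairs of 120 reactions, a single barrier moves by a median of 1.6 kcal/mol, the gap of a pair by a median of 0.2 kcal/mol, signs left aside; eight of ten gaps stay within 0.4 kcal/mol; taken over the 54 pairs whose gap is called in electronic energy: the same order in free energy in 45, the other order in none, too close to call in 9; this pair is among those counted.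

If a further pair of this class is in question, the gap in free energy is usually found within 0.4 kcal/mol of the gap in electronic energy; a single barrier is another matter: its median move, 1.6 kcal/mol, is at least twice the gap's, 0.2 kcal/mol; these numbers leave aside how near the harmonic treatment comes to the truth.

For this pair the gap's move is 0.6 kcal/mol: beyond the 0.4 kcal/mol that covers eight cases of ten; the pair's order holds: the cyclopropyl member has the lower barrier in electronic energy and in free energy.

How often such an estimate holds was counted on some computed cases of the class; for further cases it may hold less often.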